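Problem. The amino aldehyde `CC(N)(C=O)CO` fragments into two molecules, `C=C(C)N` and `O=CO`, by the step `C[C:9](N)([CH:4]=O)[CH2:6][OH:3]>>C[C:9](N)=[CH2:6].O=[CH:4][OH:3]`. How high is the barrier, and what are the lengths of C4-O3, C9-C4 and C6-O3 at the transition state? The convention is this: unless something else is named, an energy here is an electronic energy at B3LYP-D3/TZVP in the gas phase, and a barrier is counted from the reactant as the data set optimised it on its own. The energies are the RGD1 data set's own, at B3LYP-D3/TZVP; the set assigned the saddle point to this reaction with a trained classifier and reports no path followed from it at a DFT level; bond orders and charges are ours, at B3LYP-D3(BJ)/def2-SVP on the data set's geometries.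

Solution. The drawn structures fix the bookkeeping. In the reactant the quaternary carbon C9 carries a methyl group, an amino group, the formyl carbon C4 and the methylene carbon C6, and C6 carries the hydroxyl oxygen O3. In the products O3 is bonded to C4, and the formyl group has become a carboxylic acid. The new bond is therefore C4-O3, which forms. C9-C4 breaks and C6-O3 breaks. C9-C6 rises to a double bond, which leaves an alkene that still holds the methyl and amino groups. The hydrogen on O3 stays on O3 throughout. The four reacting atoms C9, C4, O3 and C6 are each joined to two of the others by a bond that changes, so they close a ring of four atoms at the saddle point.

The next question is what such a ring costs. The forecaster reasoned that a stretching C9-C4 bond would leave cation-like character on C9, and that the nitrogen lone pair could feed electron density into that carbon. It thought the methyl group would add some of the same help. The forecaster argued that the formyl carbon should welcome the incoming oxygen, so that the forming bond would help to pay for the two breaking ones. Against this it held that a four-membered ring with three bonds changing at once would remain costly. For this step the calculation gives a barrier of 58.7 kcal/mol in electronic energy at B3LYP-D3/TZVP in the gas phase (above the reactant as the data set optimised it on its own). On the height: the blind forecast of 47.0 kcal/mol for the barrier in electronic energy at B3LYP-D3/TZVP in the gas phase (above the reactant as the data set optimised it on its own) came out 11.7 kcal/mol too low.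

The two sides of the equation are then compared. The calculation gives a reaction energy of 2.8 kcal/mol in electronic energy at B3LYP-D3/TZVP in the gas phase (between the molecules of the two sides, each as the data set optimised it on its own). For the back reaction, in which the acid adds across the alkene, it gives a reverse barrier of 55.9 kcal/mol in electronic energy at B3LYP-D3/TZVP in the gas phase (above the separate products, each as the data set optimised it on its own).

The geometry remains. The forecaster expected the carbon-carbon cleavage to be the more stretched of the two breaking bonds, because it judged that bond to be the one most eased by the amino group. It thought that the oxygen would be reluctant to leave a saturated carbon, so that C6-O3 should be somewhat less elongated. The saddle point of the calculation shows 1.60 Å for C4-O3 and 1.85 Å for C9-C4 and 1.97 Å for C6-O3 at the transition state. The guess that C9-C4 would be the more stretched of the two breaking bonds did not hold. On the carbon-carbon distance: the forecast of 2.15 Å for C9-C4 came out 0.30 Å too long. On the carbon-oxygen distance: the forecast of 2.05 Å for C6-O3 came out 0.08 Å too long, which counts as a hit.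

Bond orders put the same question in another measure; charges are IAO charges and bond orders are Wiberg bond orders in the IAO basis, at B3LYP-D3(BJ)/def2-SVP on the data set's geometries. For the two breaking bonds, the bond order of C9-C4 at the transition state, 0.53, is larger than that of C6-O3, 0.38. On how far each has come: C9-C4 stands at 44% of its change in bond order at the transition state, and C6-O3 stands at 62% of its change in bond order. For the forming bond, C4-O3 stands at 59% of its change in bond order. The bond that becomes the alkene shows a C9-C6 bond order of 1.24. As to where the saddle point lies between the two sides, this is a central transition state.

The answer: a barrier of 58.7 kcal/mol in electronic energy at B3LYP-D3/TZVP in the gas phase (above the reactant as the data set optimised it on its own); C4-O3 at 1.60 Å and C9-C4 at 1.85 Å and C6-O3 at 1.97 Å at the transition state.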